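On seeing the structures, the forecaster thought of a group transfer in which six electrons would move around a ring. The drawn reaction is `O[CH3:4].C/[C:7]([N:5]=[CH2:2])=[CH:9]\N>>C/[C:7](=[N:5]/[CH2:2][CH2:4]O)[CH2:9]N`, and partner A is `[CH3:4]O`, which bears C4 and H4, and partner B is `[CH2:2]=[N:5]/[C:7](C)=[CH:9]/N`, which bears C2, N5, C7 and C9. Read off the structures, C4-H4 breaks, C9-H4 forms and C4-C2 forms. In the drawing C2-N5 drops to a single bond, C7-N5 rises to a double bond and C9-C7 drops to a single bond. The reacting atoms C4, H4, C9, C7, N5 and C2 form a ring of six atoms at the transition state.

The forecaster reasoned that the cost would come from the saturated carbon-hydrogen bond of the alcohol carbon. It reasoned that such a bond would be strong and weakly polarised, and that it would have to be given up while the new carbon-carbon bond was only partly made. The forecaster thought that the hydroxyl oxygen on C4 would help by supporting positive character at that carbon. It reasoned that the amino group on C9 would make a hydride-like transfer to C9 an unnatural one, whereas C2 was thought to be a good place for the attack of C4. The forecaster judged the polarity match of the two molecules to be mediocre, and it expected a barrier above that of ordinary cycloadditions. For the geometry, the forecaster pictured H4 roughly midway between C4 and C9. The carbon-carbon contact was expected to be still long, since the forecaster thought that forming distances between carbons would be inherently greater. The forecaster concluded that the transition state would be neither reactant-like nor product-like.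

The geometry of the saddle point comes before any energy. The transferred hydrogen starts from C4-H4 at 1.11 Å at the reactant end of the path, and the optimised saddle point has C4-H4 at 1.58 Å at the transition state. On the receiving side the same structure has C9-H4 at 1.27 Å. For this contact, the forecast of 1.50 Å for C9-H4 is 0.23 Å longer than the calculated value. The bond between the two carbons is the next to ask about. Here the saddle point shows C4-C2 at 2.47 Å, set against C4-C2 at 1.53 Å at the product end of the path. The blind forecast of 2.20 Å for C4-C2 at the transition state is 0.27 Å shorter than the calculated value.

The motion across the saddle point is described by a single imaginary frequency of 949i cm-1. Within that mode, of the stretching of the three forming and breaking bonds in the imaginary mode, C4-H4 makes up 56%, and of the stretching of the three forming and breaking bonds in the imaginary mode, C9-H4 makes up 43%. As for the carbon-carbon contact, of the stretching of the three forming and breaking bonds in the imaginary mode, C4-C2 makes up 1%.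

How far has each bond changed? A convention is needed here: bond orders are Wiberg bond orders in the IAO basis and charges are IAO charges, at B3LYP-D3(BJ)/def2-SVP. By this count, C4-H4 has covered 66% of the way to its product bond order at the transition state, and C9-H4 has covered 63% of the way to its product bond order. For the new bond between the carbons, C4-C2 has covered 34% of the way to its product bond order. The three bonds of the azadiene chain carry a bond order of 1.50 for C2-N5, a bond order of 1.39 for C7-N5 and a bond order of 1.21 for C9-C7. Over the forming and breaking bonds, on average the three forming and breaking bonds stand at 54% of their change in bond order. On the position of the saddle point along the path: the blind forecast that the transition state would be central holds: this is a central transition state.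

The energies remain. For what follows, energies are given in electronic energy at ωB97M-V/def2-TZVP//B3LYP-D3(BJ)/def2-SVP in the gas phase, unless something else is named, and a barrier is counted from the complex of the two partners. The cost can be split between the two molecules, and the 49.2 kcal/mol of electronic energy to distort partner A, the 32.9 kcal/mol of electronic energy to distort partner B and the electronic interaction energy of -40.6 kcal/mol between them add up to the barrier of 41.5 kcal/mol in electronic energy above the separated molecules at B3LYP-D3(BJ)/def2-SVP in the gas phase. Between the two ends, the path has a -19.3 kcal/mol reaction energy in electronic energy between the minima at the two ends of the path at ωB97M-V/def2-TZVP//B3LYP-D3(BJ)/def2-SVP in the gas phase. The climb itself comes out as a barrier in electronic energy above the complex of the two partners at ωB97M-V/def2-TZVP//B3LYP-D3(BJ)/def2-SVP in the gas phase that comes to 57.9 kcal/mol. Against that value, the blind forecast of 46.0 kcal/mol for the barrier in electronic energy above the complex of the two partners at ωB97M-V/def2-TZVP//B3LYP-D3(BJ)/def2-SVP in the gas phase lies 11.9 kcal/mol under the calculated value.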